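Which bonds change in the step `FC(F)(F)[C:8]#[N+:5][O-:2].O=C1C=CC(=O)[CH:9]=[C:1]1Br>>O=C1C=CC(=O)[C@H:9]2[O:2][N:5]=[C:8](C(F)(F)F)[C@@:1]12Br`, and how high is its barrier?

The ring of atoms in which the bonds change holds five reacting atoms at the saddle point: C8, N5 and O2 from one partner, C1 and C9 from the other. The nitrile oxide brings a chain of three atoms. C8 carries the trifluoromethyl group and a triple bond to N5, N5 bears a formal positive charge, and O2 bears a formal negative charge. The bromoquinone brings a unit of two atoms, the ring double bond C1-C9. C1 carries the bromine, C9 carries a hydrogen, and each of them is joined to a carbonyl carbon of the six-membered ring. The other double bond of that ring stands unchanged in the product.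

Joining the two ends of the chain to the two ends of that unit closes a new ring, and the drawn product tells which end goes where: C8 is bonded to C1, and O2 is bonded to C9. C1 in the product has four bonds, to the bromine, C8, C9 and a carbonyl carbon. C9 has bonds to a hydrogen, O2, C1 and the other carbonyl carbon. These two atoms are shared by the new ring and the quinone ring.

Two bonds form, C8-C1 and O2-C9, and both belong to the same step. C8-N5 is drawn triple in the nitrile oxide and double in the product. C1-C9 drops to a single bond. The formal charges on N5 and O2 are absent from the product as drawn, and every atom of both reactants stands in it. What remains to be asked is how high the saddle point of this ring closure stands.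

Each number in a solvent rests on single points at the gas-phase geometries, in electronic energy at B3LYP-D3(BJ)/def2-SVP, and is set against the gas phase; the barrier is counted from the complex of the two partners; up to 0.5 kcal/mol counts as about the same. The calculation gives this step a barrier of 16.2 kcal/mol in the gas phase. With the conductor-like model, acetonitrile raises the barrier by 0.2 kcal/mol; toluene raises it by 0.1 kcal/mol: both count as about the same as in the gas phase. With SMD, acetonitrile raises the barrier by 0.4 kcal/mol; toluene raises it by 0.7 kcal/mol: the first counts as about the same as in the gas phase. The two continuum models part most for toluene: SMD gives a barrier 0.6 kcal/mol higher than the conductor-like model. The charges are IAO charges. The labelled atoms are C8, N5 and O2 of the nitrile oxide and C1 and C9 of the bromoquinone, and at them C8-C1 and O2-C9 form, C8-N5 passes from triple to double, and C1-C9 drops to a single bond. At the transition state the labelled atoms bear 0.24 e less charge, signs aside, than at the reactant end of the path. Take 100 steps computed alike whose labelled atoms bear over 0.10 e less charge, signs aside, at the transition state: acetonitrile in the conductor-like model lowers the barrier in 30 of them, leaves it about the same in 35 and raises it in 35; this step is among the 35 with about the same barrier; in SMD acetonitrile leaves this step's barrier about the same.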